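`CC(C)/[CH:2]=[S+:5]/[O-:7].CS[C:9](C)=[CH2:4]`

The ring to keep in view: at the saddle point the reacting atoms C2, S5, O7, C4 and C9 make a ring of five atoms, in `CC(C)/[CH:2]=[S+:5]/[O-:7].CS[C:9](C)=[CH2:4]>>CS[C@:9]1(C)[C@@H:2](C(C)C)[S:5][O:7][CH2:4]1`.

Reading the left side: C2 carries the isopropyl group and one hydrogen and is double-bonded to S5. S5 has the formal positive charge, and O7, bonded to S5, has the formal negative one. In the other molecule, C9 carries a methyl group and a methylthio group and is double-bonded to C4, the methylene end. Going right, C2-C9 forms and O7-C4 forms, so two new bonds close the product ring. C2-S5 drops to a single bond, and C9-C4 drops to a single bond. In the product, S5 stands between C2 and O7, and C2 keeps its isopropyl group.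

The step drawn here, read from left to right, is a 1,3-dipolar cycloaddition of a sulfine (a thiocarbonyl oxide) to an alkene. This sulfine has two forms, and this step starts from the one with the larger group on carbon across from the oxygen; its barrier and reaction energy count from that form alone.

C9 carries the methyl group that serves as the reference on the alkene, and with that reference the saddle point is endo. The saddle point and the minima on both sides were optimised at B3LYP-D3(BJ)/def2-SVP. The other two levels, B3LYP/6-31G(d) and B3LYP-D3(BJ)/def2-TZVP, are single points on those geometries.

Open questions for this one saddle point: how far does the barrier differ from level to level, and in which direction? And the reaction energy?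

For these notes, here the level is B3LYP-D3(BJ)/def2-SVP in the gas phase, energies are told in electronic energy and a barrier is measured from the separated molecules, save where something else is named.

Shifts come ahead of the barriers themselves. With B3LYP-D3(BJ)/def2-SVP as the reference, B3LYP/6-31G(d)//B3LYP-D3(BJ)/def2-SVP gives a barrier, counted from the separated molecules, that is 12.9 kcal/mol higher, in electronic energy in the gas phase. Next, with B3LYP-D3(BJ)/def2-SVP as the reference, B3LYP-D3(BJ)/def2-TZVP//B3LYP-D3(BJ)/def2-SVP gives a barrier, counted from the separated molecules, that is 9.9 kcal/mol higher, in electronic energy in the gas phase.

Now the barriers, in the same order of levels, with the reference level at the start. The calculation gives a barrier of 10.3 kcal/mol in electronic energy above the separated molecules at B3LYP-D3(BJ)/def2-SVP in the gas phase. The first single-point level brings a barrier of 23.2 kcal/mol in electronic energy above the separated molecules at B3LYP/6-31G(d)//B3LYP-D3(BJ)/def2-SVP in the gas phase. The second single-point level brings a barrier of 20.2 kcal/mol in electronic energy above the separated molecules at B3LYP-D3(BJ)/def2-TZVP//B3LYP-D3(BJ)/def2-SVP in the gas phase.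

Now the reaction energies, taken in that same order. The reference level has a reaction energy of -41.5 kcal/mol in electronic energy between the separate, relaxed molecules of the two sides at B3LYP-D3(BJ)/def2-SVP in the gas phase. From the first single-point level comes a reaction energy of -27.5 kcal/mol in electronic energy between the separate, relaxed molecules of the two sides at B3LYP/6-31G(d)//B3LYP-D3(BJ)/def2-SVP in the gas phase. From the second comes a reaction energy of -22.2 kcal/mol in electronic energy between the separate, relaxed molecules of the two sides at B3LYP-D3(BJ)/def2-TZVP//B3LYP-D3(BJ)/def2-SVP in the gas phase.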